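`COC(=O)[C:6](C(C)=O)=[N+:1]=[N-:8].C1[CH:4]=[CH:2]1`

Student: When the diazo compound meets cyclopropene, how do I follow the two new bonds along the path, and where does the top of the climb lie?

Tutor: Begin with the bonds that have to be made, named by their labels. C6-C4 forms, and N8-C2 forms. No bond of either drawn molecule breaks outright. To see this, write the whole reaction with its labels: `COC(=O)[C:6](C(C)=O)=[N+:1]=[N-:8].C1[CH:4]=[CH:2]1>>COC(=O)[C@:6]1(C(C)=O)[N:1]=[N:8][C@@H:2]2C[C@H:4]12`. The first partner is `COC(=O)[C:6](C(C)=O)=[N+:1]=[N-:8]`. Its carbon C6 carries a methyl ester group and an acetyl group, and it is joined to N1, which is drawn with a positive formal charge. N1 in turn is joined to the end nitrogen N8, drawn with a negative formal charge. The second partner is `C1[CH:4]=[CH:2]1`, a ring of three carbons in which C4 and C2 share the double bond.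

Now read the product, `COC(=O)[C@:6]1(C(C)=O)[N:1]=[N:8][C@@H:2]2C[C@H:4]12`. C6 is joined to C4 and N8 is joined to C2, so a new ring closes through C6, N1, N8, C2 and C4. In the drawings C6-N1 drops to a single bond and C4-C2 drops to a single bond. The small carbon ring is still there, and it shares the C4-C2 edge with the new ring. At the transition state the reacting atoms form a ring of five atoms.

That leaves your questions in a form we can walk through. Do the two new bonds change one after the other or side by side? Where along the path does the transition state lie? How high is it?

Two conventions are needed for the walk. On the energies, barriers are counted from the complex of the two partners; unless something else is named they are given in electronic energy, in the gas phase, at B3LYP-D3(BJ)/def2-SVP. On the electronic bookkeeping, the charges are IAO charges and the bond orders are of Wiberg's kind, in the IAO basis.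

Start at the reactant end and look at the two gaps, the one from C6 to C4 and the one from N8 to C2. There, at 1% of the stretch of the path in which the bonds change the electronic energy at B3LYP-D3(BJ)/def2-SVP in the gas phase is 7.2 kcal/mol above the complex of the two partners, with C6-C4 at 2.63 Å (bond order 0.05), N8-C2 at 2.60 Å (0.06).

Keep your eye on the same two gaps, and on the energy, as we move on to a point near the middle of the stretch. In the calculation, at 52% of that stretch the energy is 9.2 kcal/mol, with C6-C4 at 2.07 Å (bond order 0.54), N8-C2 at 2.04 Å (0.55).

Compare the pairs of lengths and bond orders at the two points for yourself. Then take the question of sequence. As for that, along the path C6-C4 and N8-C2 change together.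

Where is the top? On the same scale, the transition state lies at 33% of the stretch of the path in which the bonds change.

How high is it? The path's own summit amounts to a 14.8 kcal/mol barrier in electronic energy above the complex of the two partners at B3LYP-D3(BJ)/def2-SVP in the gas phase. A single-point energy on the same geometries gives an 18.1 kcal/mol barrier in electronic energy above the complex of the two partners at ωB97M-V/def2-TZVP//B3LYP-D3(BJ)/def2-SVP in the gas phase.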